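`C=CC[N:5]=[N+:4]=[N-:8].FC(F)(F)OC[C:6]#[CH:9]>>C=CC[n:5]1[n:4][n:8][cH:9][c:6]1COC(F)(F)F`

`C=CC[N:5]=[N+:4]=[N-:8].FC(F)(F)C[C:6]#[CH:9]>>C=CC[n:5]1[n:4][n:8][cH:9][c:6]1CC(F)(F)F`

Read from left to right, both reactions drawn here are of one class: each is a 1,3-dipolar cycloaddition of an azide to an alkyne.

The single change between the two structures is the group on the methylene carbon of the alkyne: a trifluoromethoxy group in the trifluoromethoxy member, a trifluoromethyl group in the trifluoromethyl member. In the trifluoromethoxy member the methylene is bonded to oxygen, and that oxygen to a carbon bearing three fluorines; in the trifluoromethyl member the methylene is bonded directly to the carbon bearing three fluorines. The azide in both members is allyl azide. Its chain runs from the allyl methylene to N5, then to the central N4, then to the terminal N8; N4 bears the formal positive charge and N8 the formal negative charge. Each alkyne is terminal: C9 carries a hydrogen, and C6 carries the methylene. Two bonds form in each reaction, N5-C6 and N8-C9, and no bond breaks as drawn. The changed group stands further off from the reacting atoms: C6 bears the methylene, and the methylene bears the group. Each product holds a five-membered triazole ring. Its atoms run N5, N4, N8, C9, C6. N5 keeps the allyl group with its carbon-carbon double bond, and C6 keeps the methylene with the changed group, so these two substituents stand on adjacent ring atoms.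

The kind of energy and the medium stay the same throughout: electronic energy, in the gas phase; gaps of 1.0 kcal/mol or less are left uncalled; either member's barrier starts from the separated molecules; each structure is the one optimised at B3LYP-D3(BJ)/def2-SVP, whatever the level of its energy. At B3LYP/def2-SVP the barrier is 17.4 kcal/mol for the trifluoromethoxy member and 19.4 kcal/mol for the trifluoromethyl member; the gap is 2.0 kcal/mol, and the lower barrier is the trifluoromethoxy member's. At B3LYP-D3(BJ)/def2-SVP one finds a barrier of 9.2 kcal/mol for the trifluoromethoxy member and of 12.2 kcal/mol for the trifluoromethyl member; between the two lies a gap of 3.0 kcal/mol, the trifluoromethoxy member being the lower. The trifluoromethoxy member's barrier moves by -8.2 kcal/mol from B3LYP/def2-SVP to B3LYP-D3(BJ)/def2-SVP, the trifluoromethyl member's by -7.2 kcal/mol; taken as the trifluoromethyl member's barrier less the trifluoromethoxy member's, the gap is +2.0 kcal/mol at B3LYP/def2-SVP and +3.0 kcal/mol at B3LYP-D3(BJ)/def2-SVP, a move of 1.0 kcal/mol. Taking the counted pairs of the class together, 420 pairs of 327 reactions, by size, the median move is 6.4 kcal/mol for a barrier and 0.6 kcal/mol for a gap, and eight gaps of ten move by 1.4 kcal/mol or less; counted over the 213 pairs whose gap is called at B3LYP/def2-SVP: the same order at B3LYP-D3(BJ)/def2-SVP in 163, the other order in 7, too close to call in 43; this pair is among those counted. With a further pair of the class in view, carry the gap over from B3LYP/def2-SVP to B3LYP-D3(BJ)/def2-SVP unchanged and allow 1.4 kcal/mol, which covers eight cases of ten; a barrier by itself moves by 6.4 kcal/mol in the median, at least twice as far as a gap (0.6 kcal/mol); the 1.4 kcal/mol comes from the spread of the gaps' moves and says nothing of the error of either level. The gap of this pair moves by 1.0 kcal/mol, which lies within the 1.4 kcal/mol that covers eight cases of ten; and the order stands: the lower barrier is the trifluoromethoxy member's at B3LYP/def2-SVP and at B3LYP-D3(BJ)/def2-SVP.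

How often such an estimate holds was counted on some computed cases of the class; for further cases it may hold less often.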